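What can be read off the drawings before any energy is asked for? The diene `F/[CH:9]=[CH:5]/[CH:2]=[CH2:7]` bears a fluorine on C9, at one end of its four-carbon chain, while the other end, C7, is a plain methylene carbon. The dienophile `O=C1OC(=O)[CH:4]=[CH:3]1` is a ring of five atoms in which C3 and C4 share a double bond and each has a carbonyl group as its neighbour, the two carbonyl carbons being bridged by an oxygen.

Which bonds must change? C7-C3 forms and C9-C4 forms, and a new six-membered carbocycle results. In the drawn product C7-C2 drops to a single bond, C5-C9 drops to a single bond and C3-C4 drops to a single bond, while C2-C5 rises to a double bond. The reacting atoms form a ring of six atoms at the transition state.

Where, then, is the fork? The bonds are the same on both paths. One path goes by the name exo and ends in `O=C1OC(=O)[C@H:3]2[CH2:7][CH:2]=[CH:5][C@H:9](F)[C@@H:4]12`; the other goes by the name endo and ends in `O=C1OC(=O)[C@@H:3]2[CH2:7][CH:2]=[CH:5][C@H:9](F)[C@H:4]12`. The two products differ in the configuration at C3 and C4 relative to the fluorine-bearing C9.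

What would one say from the structures alone? The forecaster reasoned that an extra overlap between the carbonyl carbons and the inner diene carbons should help the endo arrangement. It thought that a small fluorine would bring little penalty against that help. The forecaster argued that repulsion between fluorine and a nearby anhydride oxygen should trim the endo advantage, and that attraction between the two stacked fragments would add to it again. The forecaster expected that the endo path would have the lower barrier, by a clear but limited margin.

Before any figure can be weighed, its convention has to be known: unless something else is named, an energy here is an electronic energy at ωB97M-V/def2-TZVP on geometries from B3LYP-D3(BJ)/def2-SVP in the gas phase, and a barrier is counted from the separated molecules. On the question of which barrier is which, the blind forecast that the endo path would have the lower barrier holds: the barrier in electronic energy above the separated molecules at ωB97M-V/def2-TZVP//B3LYP-D3(BJ)/def2-SVP in the gas phase on the endo path, 13.6 kcal/mol, is lower than that on the exo path, 15.8 kcal/mol. The blind forecast of 2.0 kcal/mol for the gap by which the endo path would lie below the other, both barriers taken in electronic energy above the separated molecules at ωB97M-V/def2-TZVP//B3LYP-D3(BJ)/def2-SVP in the gas phase, came out 0.2 kcal/mol too small, which counts as a hit.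

How do the two barriers stand from the common zero? In the calculation, the barrier in electronic energy above the separated molecules at ωB97M-V/def2-TZVP//B3LYP-D3(BJ)/def2-SVP in the gas phase of the endo path lies 2.2 kcal/mol below that of the exo path. As a verdict on the fork, the endo path is favoured over the exo path, of the paths computed.

Does the product side tell the paths apart? Computed for both products, the reaction energy in electronic energy between the separate, relaxed molecules of the two sides at ωB97M-V/def2-TZVP//B3LYP-D3(BJ)/def2-SVP in the gas phase on the exo path, -46.1 kcal/mol, and that on the endo path, -46.0 kcal/mol, are about the same.

How far have the bonds come at the saddle points? One definition is needed here: bond orders are Wiberg bond orders in the IAO basis, at B3LYP-D3(BJ)/def2-SVP. By that measure, the transition state is early in both paths. Set side by side, the two paths are about the same in the mean share of their change in bond order that the two forming bonds have made, the share of its change in bond order that C7-C3 has made, the share of its change in bond order that C9-C4 has made and the synchronicity, all at the transition state.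

What remains to be known is how the comparison looks at the level of the geometries themselves, and there the barrier in electronic energy above the separated molecules at B3LYP-D3(BJ)/def2-SVP in the gas phase on the endo path, 6.7 kcal/mol, is lower than that on the exo path, 8.9 kcal/mol.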